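How high is the barrier when the two joined rings of this molecule turn past each other? Hold that question and go to the drawing first: `COc1cc(cc(OC)c1OC)C(=[O:6])[c:8]1cn(-c2ccccc2)[cH:2][c:3]1-[c:5]1[cH:7]ccc[c:9]1[Br:4]`.

A neural network potential named OrbMol v2 provided both energies and geometries.

Begin with the pyrrole ring. Walk round it from C8 to a carbon carrying hydrogen, on to the nitrogen, then to C2 and C3, and back to C8. The nitrogen carries a phenyl group. A ketone links C8 to a trimethoxyphenyl ring, and O6 is the oxygen of that ketone. The single bond C3-C5 ties the pyrrole to a benzene ring, and that bond is the axis you must watch. C5 sits in the benzene ring between C7 and C9, while C3 sits in the pyrrole between C2 and C8.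

What kind of motion is this? The step is a turn around the bond linking two aromatic rings, through the flat form.

What flanks the axis? Next to the axis, C2 bears a hydrogen, C8 bears an acyl carbon, C7 bears a hydrogen and C9 bears a bromine.

Now the drawing leaves you some questions. Which edge meets which as the rings pass? How far must they turn? How tight do the contacts get? Does the axis give way?

Take them in order. At the saddle point C8 faces C7 and C2 faces C9. The torsion angle C8-C3-C5-C9 measures 174° at the saddle. The angle between the two ring planes is about 65° in the form it leaves, 3° in the transition structure and about 55° in the form it reaches.

Now look at the contacts. At the saddle point, where C8 meets C7, O6···H7 is down to 2.10 Å. On the edge where C2 faces C9, the closest contact at the saddle point is H2···Br4 at 2.48 Å.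

Then turn to the axis and the atoms around it. At the transition state C3-C5 measures 1.49 Å; it is 1.48 Å in the form it leaves and 1.48 Å in the form it reaches. The angle C2-C3-C5 passes from 125° through 127° at the transition state to 126°.

Before the energies, note where they come from. The potential imitates ωB97M-V/def2-TZVPD.

Now return to the height you asked about. Numbers mean gas-phase electronic energy, measured from the starting minimum.

From that zero, the molecule climbs a 7.0 kcal/mol barrier. One starting conformer lies behind the barrier.

And where does the passage finish? End minus start comes to 0.4 kcal/mol, and the two count as level.

One last limit belongs to this walk, and it concerns the pairing of the edges. A second flat form, C8 beside C9, was left out.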